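`C1CC1[C:2]#[N+:9][O-:8].O=C/[CH:5]=[CH:4]/c1ccco1`

Notes to self on this step, starting from the drawing. C2 carries the cyclopropyl ring and is triple-bonded to N9 as drawn. N9 has the positive formal charge and is bonded to O8, which has the negative one. In the other molecule the double bond is C5-C4: C5 carries the aldehyde group, C4 carries the furan ring, and each of the two keeps one hydrogen.

The whole step as drawn: `C1CC1[C:2]#[N+:9][O-:8].O=C/[CH:5]=[CH:4]/c1ccco1>>O=C[C@H:5]1[C:2](C2CC2)=[N:9][O:8][C@@H:4]1c1ccco1`.

As drawn, from left to right, this step is a 1,3-dipolar cycloaddition of a nitrile oxide to an alkene.

Reading the two sides, two bonds form: C2-C5 and O8-C4. The product holds a new five-membered ring, and its atoms in order around the ring are C2, N9, O8, C4 and C5. C5-C4 drops to a single bond. C2-N9 is drawn triple on the left and double on the right. The cyclopropyl ring stays on C2, the furan ring on C4 and the aldehyde group on C5. At the transition state the reacting atoms form a ring of five atoms, and the shape is s-trans: the oxygen of the non-reacting carbonyl group on C5 stands on the side of its bond to C5 away from the double bond C5-C4.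

Two conventions for everything below. Unless something else is named, an energy here is an electronic energy at B3LYP-D3(BJ)/def2-SVP in the gas phase, and a barrier is counted from the complex of the two partners. Bond orders are Wiberg bond orders in the IAO basis.

The atoms to watch are C2 and C5, and O8 and C4: the point at 1% of the stretch of the path in which the bonds change has an electronic energy at B3LYP-D3(BJ)/def2-SVP in the gas phase of 7.0 kcal/mol above the complex of the two partners, with 2.57 Å for C2-C5 (bond order 0.05), 2.61 Å for O8-C4 (0.05).

Where does the transition state lie on this stretch? The transition state lies at 36% of the stretch of the path in which the bonds change. How high is the climb to it? The calculation has a barrier of 14.2 kcal/mol above the complex of the two partners, in electronic energy at B3LYP-D3(BJ)/def2-SVP in the gas phase. Next to it stands a barrier of 15.6 kcal/mol above the complex of the two partners, in electronic energy at ωB97M-V/def2-TZVP//B3LYP-D3(BJ)/def2-SVP in the gas phase.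

Measured by bond orders, how far have the two forming bonds come at the transition state? Early or late is judged here by the bond orders: on average the two forming bonds have come 29% of their way at the transition state (early under 40%, late over 60%), which makes it early; the place on the way, in per cent of the stretch, is a second measure.

Do C2-C5 and O8-C4 change together or one after the other? Along the path C2-C5 changes before O8-C4. In numbers, C2-C5 has made half of its change by 46% of the stretch of the path in which the bonds change, and O8-C4 has made half of its change by 62% of that stretch. Along the path the bonds change in one stage.

Back to the same two atom pairs, C2 and C5, then O8 and C4: the point at 76% of the stretch of the path in which the bonds change has an electronic energy at B3LYP-D3(BJ)/def2-SVP in the gas phase of 3.8 kcal/mol below the complex of the two partners, with 1.61 Å for C2-C5 (bond order 0.86), 1.94 Å for O8-C4 (0.58).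

At 76% of that stretch the path is not yet at its end: the energy there lies 18.4 kcal/mol above the minimum at the product end of the path. Overall the calculation gives a -22.2 kcal/mol reaction energy between the minima at the two ends of the path, in electronic energy at B3LYP-D3(BJ)/def2-SVP in the gas phase. B3LYP-D3(BJ)/def2-SVP puts this step's reaction energy too high: on the same geometries ωB97M-V/def2-TZVP gives -34.4 kcal/mol.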